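Study notes, starting at the reactant end of the path, where every bond is still as drawn on the left. The step as drawn: `CC1(C)[C@@H](C#N)[C@@H:6]2[C:8](=O)[O:2][C@H:5]1[CH:7]=[CH:4]2>>O=[C:8]=[O:2].CC1(C)[C@@H](C#N)[CH:6]=[CH:4][CH:7]=[CH:5]1`. The step drawn here, read from left to right, is a retro-Diels-Alder loss of carbon dioxide from the bicyclic adduct of a 2-pyrone and an alkene.

The left-hand molecule is a bicycle with two bridgehead carbons, C6 and C5, each carrying one hydrogen. Three two-atom bridges join them. One bridge is the lactone unit: C8 sits on C6, O2 sits on C5, and C8 also bears the carbonyl oxygen. The second bridge is the alkene: C4 sits on C6, C7 sits on C5, and each of these two carbons carries one hydrogen. The third bridge is saturated: the carbon on C6 bears a cyano group and one hydrogen, and the carbon on C5 bears two methyl groups. Any two bridges trace out a six-membered ring, so the bicycle holds three such rings.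

Now the bonds. Two bonds break: C6-C8 and C5-O2. C6-C8 is the carbon-carbon single bond between a bridgehead and the carbonyl carbon. C5-O2 is the carbon-oxygen single bond between the other bridgehead and the ring oxygen. With both gone, the lactone bridge leaves as one unit, C8 with O2 and the carbonyl oxygen, and that unit is carbon dioxide, `O=[C:8]=[O:2]`. O2-C8 rises to a double bond, so C8 ends up with two double bonds to oxygen.

On the ring side, C6-C4 rises to a double bond and C7-C5 rises to a double bond. C4-C7 drops to a single bond. What remains is the six-membered ring `CC1(C)[CH:5]=[CH:7][CH:4]=[CH:6][C@@H]1C#N`, a cyclohexadiene whose two double bonds are joined through C4-C7.

What the reacting atoms carry, as drawn: C6, C5, C4 and C7 each keep their one hydrogen. C6 stands next to the carbon with the cyano group, and C5 stands next to the carbon with the two methyl groups. Those groups stay on their carbons in the product ring. One molecule goes in and two come out.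

How far a bond has come means the share that it has made of its change in Wiberg bond order between the path's two ends; energies are electronic, at B3LYP-D3(BJ)/def2-SVP, in the gas phase, counted from the minimum at the reactant end of the path. 33.6 kcal/mol is the barrier, -8.5 kcal/mol the reaction energy. The saddle point has C6-C8 at 1.80 Å (bond order 0.58) and C5-O2 at 2.23 Å (bond order 0.25). At the saddle point the two breaking bonds have come 56% of their way on the mean; its class, 246 steps computed alike, has a median of 54%, with eight of ten from 53% to 55%: this step lies at the upper edge of that span, within a point of its end. These steps split at their median reaction energy, -9.5 kcal/mol: the more downhill half has its saddle points at a median of 54%, the other half at 54%: within a point of each other: in this class the two halves do not part; this step is of the less downhill half. The 167 classes computed alike, cut in three by their median reaction energies: in the most downhill third (-107.9 kcal/mol to -35.0 kcal/mol) the classes' saddle points lie at a median of 26%, in the middle third at 39%, in the third at the uphill end (-7.8 kcal/mol to +38.4 kcal/mol) at 51%; this step's class, at -9.5 kcal/mol, is of the middle third; for related steps textbooks know this direction, the more downhill the earlier the saddle point, as the Hammond postulate. Over the steps of this step's class the bond in C6-C8's place is the further along at the saddle point in 0 of every 100, the one in C5-O2's place in 100; in 0 the two are level or no call can be made; in this step C5-O2 is the further along. A next step of this step's class has one point to allow for around the class's median: eight of ten or more of its steps keep within that.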